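`C[c:6]1o[c:7](C)[c:8](O)[cH:1]1`

C7-C6, C7-C8, C8-C1, C6-C1: which of these four has to be made, and which broken? Read it off the drawing: `C[c:6]1o[c:7](C)[c:8](O)[cH:1]1>>C[C:6]12O[C:7]1(C)[C:8](O)=[CH:1]2`.

The steps classed with this one are steps that start from one molecule, taken from a public data set and computed anew; they share one pattern of bonds with it: a carbon-carbon bond forms, an aromatic carbon-carbon bond becomes a double bond, two aromatic carbon-carbon bonds become single bonds and two aromatic carbon-oxygen bonds become single bonds. The class takes in which changing bonds share an atom and leaves out all else in a structure; in size the members go up to 10 non-hydrogen atoms.

Start with what you are looking at. The reactant is a furan, a five-membered ring of C6, C7, C8, C1 and one oxygen, and that oxygen links C6 to C7. What sits on these atoms? C6 and C7 each carry a methyl group, C8 carries a hydroxyl group and C1 a hydrogen. Now take the four bonds. C7-C6 forms across the ring, between the two carbons that flank the oxygen. It is the one bond made in this step, and none of the four breaks: C7-C8 drops to a single bond, C6-C1 drops to a single bond, and C8-C1 rises to a double bond. What is new in the product? You now have a three-membered ring of C6, C7 and the oxygen, fused along C7-C6 to a four-membered ring of C6, C7, C8 and C1. C6 and C7 are each bonded to a methyl group, the oxygen and two ring carbons, C8 bears the hydroxyl group on the double bond, and C1 its hydrogen.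

Both barriers count from the minimum at the reactant end of the path, at B3LYP-D3(BJ)/def2-SVP in the gas phase, with geometries and harmonic frequencies of that level; in this class one molecule passes through the saddle point. A barrier with zero-point energy is the electronic barrier plus the change in the energy that vibrations retain at absolute zero. With zero-point energy the barrier of this step reads 95.6 kcal/mol, in electronic energy 98.7 kcal/mol: they differ by the correction, -3.1 kcal/mol. 57 of this class's steps give a median correction of -2.8 kcal/mol; their middle four fifths span -3.2 kcal/mol to -2.1 kcal/mol; the step told here lies inside that range. On a further step of the class take 2.8 kcal/mol off the electronic barrier and keep a margin of 0.7 kcal/mol: that held in at least four of five counted steps. Checked on this step itself: 95.9 kcal/mol from the rule, 95.6 kcal/mol from the calculation, a distance of 0.3 kcal/mol, inside the margin.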